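Carbonyl groups stand on or next to both reacting carbons of the alkene in `C[CH:9]=[N+:8]=[N-:4].CC(=O)[C:3]1=[CH:1]C(=O)C=CC1=O>>CC(=O)[C@:3]12C(=O)C=CC(=O)[C@H:1]1[N:4]=[N:8][C@H:9]2C`. As drawn, from left to right, this step is a 1,3-dipolar cycloaddition of a diazo compound to an alkene. The diazo compound is diazoethane: C9 carries a methyl group and a hydrogen and is double-bonded to N8, which bears the formal positive charge, and N8 is double-bonded to the terminal N4, which bears the formal negative charge. The alkene is a quinone with an acetyl group on its six-membered ring, and the reacting double bond is the ring bond C3-C1. C3 carries the acetyl group and is bonded to one ring carbonyl carbon. C1 carries a hydrogen and is bonded to the other ring carbonyl carbon. The two remaining ring carbons, each with one hydrogen, form a second ring double bond, and this bond is drawn unchanged in the product. Two bonds form between the molecules: C9-C3 forms, joining the methyl-bearing carbon of the diazo compound to the acetyl-bearing alkene carbon, and N4-C1 forms, joining the terminal nitrogen to the alkene carbon that bears hydrogen. C9-N8 drops to a single bond, and C3-C1 drops to a single bond. N4 and N8 are joined by a double bond as drawn on both sides of the arrow, and the product as drawn has no formal charges on them. The product has a new ring through C3, C1, N4, N8 and C9, fused to the six-membered ring at C3 and C1. C3 is now a quaternary carbon, and C3, C1 and C9 are all drawn as stereocentres. Both barriers are electronic energies in the gas phase, counted from the complex of the two partners, on geometries from B3LYP-D3(BJ)/def2-SVP. At B3LYP-D3(BJ)/def2-SVP the saddle point lies 0.9 kcal/mol below the separated molecules and above the complex to which they first bind, 11.5 kcal/mol below them: the barriers here count from that complex. The depth of the complex is no sharp number here: in a double-zeta basis close partners borrow each other's basis functions, and that lowers both the complex and the transition state by a few kcal/mol against the separated molecules. At B3LYP-D3(BJ)/def2-SVP this step's barrier is 10.6 kcal/mol, at B3LYP-D3(BJ)/def2-TZVP 11.2 kcal/mol: a move by +0.6 kcal/mol. Eight of ten of the 674 steps of its class computed alike show a move between +0.4 kcal/mol and +1.7 kcal/mol, with a median of +1.0 kcal/mol: this step lies inside that span. In eight of ten or more of these steps the class's median, added to the barrier at B3LYP-D3(BJ)/def2-SVP, gave the barrier at B3LYP-D3(BJ)/def2-TZVP to within 0.7 kcal/mol: on a next step of the class computed alike allow for that much. For this step the sum is 11.6 kcal/mol and the barrier at B3LYP-D3(BJ)/def2-TZVP 11.2 kcal/mol: 0.4 kcal/mol apart, within the allowance; with nothing added the two barriers lie 0.6 kcal/mol apart; this step is itself among the 674 steps counted.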